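Which bonds change in the step `C/[N+:7]([CH2-:3])=[CH:8]/C#N.CO/[CH:9]=[CH:6]/C>>CO[C@@H:9]1[CH2:3][N:7](C)[C@@H:8](C#N)[C@H:6]1C`, and what barrier does the calculation give it? The ylide `[CH2-:3]/[N+:7](C)=[CH:8]\C#N` has a methyl group on N7, a cyano group and one hydrogen on C8, and two hydrogens on C3; N7 carries the positive formal charge and C3 the negative one. The alkene `C/[CH:6]=[CH:9]/OC` has a methoxy group on C9 and a methyl group on C6, with one hydrogen on each of these two carbons. The step drawn here, read from left to right, is a 1,3-dipolar cycloaddition of an azomethine ylide to an alkene. The ylide's ends, C3 and C8, meet the two alkene carbons: C3-C9 forms and C8-C6 forms. C6-C9 drops to a single bond, and the carbon-nitrogen double bond of the ylide becomes a single bond as drawn. The transition state is exo, with the methyl group on C6 as the reference group. The product `CO[C@@H:9]1[CH2:3][N:7](C)[C@@H:8](C#N)[C@H:6]1C` has a new five-membered ring, closed by those two new bonds, with N7 as an uncharged ring nitrogen and C3 as a ring methylene between N7 and C9; C6, C8 and C9 are now stereocentres, each with one hydrogen. Geometries from B3LYP-D3(BJ)/def2-SVP; on them electronic energies in the gas phase, barriers from the separated molecules. This step's barrier is 3.4 kcal/mol at B3LYP-D3(BJ)/def2-SVP and 7.2 kcal/mol at B3LYP-D3(BJ)/def2-TZVP: it moves by +3.8 kcal/mol. For that change the class's median is +3.4 kcal/mol over 61 steps computed alike; eight of ten lie between +2.9 kcal/mol and +4.0 kcal/mol; this step lies inside that span. For a next step computed alike expect the barrier at B3LYP-D3(BJ)/def2-TZVP within 0.6 kcal/mol of its barrier at B3LYP-D3(BJ)/def2-SVP plus the class's median: it held in eight of ten or more of these steps. This step itself: 3.4 kcal/mol at B3LYP-D3(BJ)/def2-SVP against 7.2 kcal/mol at B3LYP-D3(BJ)/def2-TZVP, 3.8 kcal/mol apart; with the median added 6.8 kcal/mol, 0.4 kcal/mol apart: within the allowance. This step is one of the 61 steps counted.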